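Look at the reaction on the board, as drawn: `FC(F)(CO[C@]([O-:8])([C@@H]1C=CCn2n1c(=O)n(c2=O)CS)[NH2+:3]CCC)F.c1c[c:6]([nH:5]cc1)=[O:2]>>C(C)C[NH:3][C@]([OH:8])(OCC(F)(F)F)[C@H]1n2n(c(=O)n(CS)c2=O)CC=C1.c1ccc[n:5][c:6]1[OH:2]`.

The forecaster thought of a shuttle the moment it saw these structures. It pictured the pyridone working on both charged ends of the substrate in a single act. What can you read off the drawing yourself? N3 carries a positive charge and O8 a negative one, and both are bonded to the same carbon. Two bonds form, O8-H5 and H3-O2, and two break, N3-H3 and N5-H5.

What happens here is a proton relay via 2-pyridone that turns a zwitterionic tetrahedral adduct into the neutral one.

How would somebody reason from here, with only these structures in hand? The forecaster reasoned that adjacent charges on one carbon would be very poorly stabilized in the gas phase. It argued that neutralizing them would supply a strong driving force. The forecaster thought that so much driving force would keep the barrier down. What would the climb be made of? The forecaster judged that it would mostly reflect the stretching of N5-H5 and the tightening of the ring of contacts between the two partners.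

And which proton would move first? The alkoxide oxygen O8 should be the most basic site, and H5 should move toward it ahead of H3. The trifluoroethoxy group and the electron-poor ring should temper that basicity somewhat. The pyridone ring should then develop anionic amide character, and that character should pull H3 from N3. So N5-H5 should be clearly stretched beyond its normal length, with H5 roughly shared. H3 should remain mostly on N3, and the forming H3-O2 bond should stay long.

Now for the calculation. OrbMol v2 (a neural network potential) gave the geometries and energies. Barriers count from the reactant-side minimum, in gas-phase electronic energy; at the start of the path the molecules form one complex.

How high is the climb, then? This step has a 5.7 kcal/mol barrier. The blind guess of 3.0 kcal/mol for the barrier lay 2.7 kcal/mol too low. The start is one located arrangement of the partners, in one conformer, which need not be the lowest.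

Wiberg bond orders stem from GFN2-xTB. Where do the two protons stand at the transition state? Begin with H3. The reactants have an N3-H3 length of 1.04 Å in the path's first minimum, and the transition state has N3-H3 of length 1.14 Å at the transition state. The products have H3-O2 at 1.01 Å at the path's end, and the transition state has an H3-O2 distance of 1.39 Å in the transition structure. The forecast of 1.40 Å for H3-O2 turned out 0.01 Å too long. What do the bond orders add for H3? The transition state shows N3-H3 with a bond order of 0.62 and H3-O2 with a bond order of 0.27.

Now H5. The products have O8-H5 of length 1.00 Å at the path's product end, and the transition state has O8-H5 measuring 1.09 Å at the saddle point. Which of the two forming bonds is the shorter at the transition state? O8-H5 in the transition structure, 1.09 Å, is shorter than H3-O2, 1.39 Å. Around H5 the transition state shows O8-H5 with a bond order of 0.59 at the transition state and N5-H5 with a bond order of 0.26. In the pyridone ring the transition state has O2-C6 with a bond order of 1.35.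

The remaining bond is N5-H5. The reactants have N5-H5 measuring 1.05 Å at the path's start, and the transition state has N5-H5 measuring 1.45 Å at the saddle point. The guess of 1.25 Å for N5-H5 was 0.20 Å too short. The potential aims to copy ωB97M-V with def2-TZVPD. A fit to DFT on related steps lowered the energy of the saddle point by three tenths of a kcal/mol. The electronic energies hold no zero-point energy, and a hydrogen moves in this step. A hydrogen bond that is not drawn joins a hydrogen on nitrogen of the substrate to a carbonyl oxygen of the substrate at the start and at the saddle point.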